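On seeing `C[N:8]([C:2]#N)/[CH:9]=[N:6]/O>>C/[N:8]=[CH:9]/[N:6](O)[C:2]#N`, the forecaster thought of a shift of the cyano group across a spine of nitrogen, carbon and nitrogen. As drawn, the cyano carbon C2 sits on N8, which also bears the methyl group and is joined to C9. C9 carries a double bond to N6, and N6 bears the hydroxyl group. In the product, C2 sits on N6 and the double bond lies between N8 and C9. N6-C2 forms and N8-C2 breaks, so that C2, N8, C9 and N6 make up the ring of four atoms at the transition state.

The forecaster reasoned that a cyano group should migrate comparatively well, with its carbon accepting electron density from the attacking N6. Against this, the forecaster argued that the ring of four atoms would cost energy, and that the hydroxyl group on N6 would lower the nucleophilicity of that nitrogen. Partial charge separation was expected to develop as well. The forecaster inferred a figure for the barrier from these opposed arguments. Both partial bonds to C2 were expected to be stretched beyond a normal nitrogen-carbon single bond, with the forming N6-C2 marginally longer than the breaking N8-C2. The forecaster judged that reactant and product were similar conjugated structures, and that the reorganization of the bonds should be close to symmetric. A central transition state was the expected result.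

In the calculation, the saddle point carries a single imaginary frequency of 434i cm-1. Along the path the bonds change in one stage. Turning to the motion across the saddle point, of the stretching of the two forming and breaking bonds in the imaginary mode, N6-C2 makes up 37%.

The geometry comes next. The cyano carbon starts from N8-C2 at 1.34 Å at the reactant end of the path. The optimised saddle point then has N8-C2 at 1.62 Å at the transition state. The forecast of 1.92 Å for N8-C2 came out 0.30 Å too long. On the other side of C2, the same structure has N6-C2 at 1.58 Å. The forecast of 1.98 Å for N6-C2 came out 0.40 Å too long. The path ends with N6-C2 at 1.34 Å at the product end of the path. N6-C2 at the transition state, 1.58 Å, is shorter than N8-C2, 1.62 Å.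

The electronic structure of the ring can now be examined. By bond order is meant the Wiberg bond order in the IAO basis, by charge the IAO charge, at B3LYP-D3(BJ)/def2-SVP. The cyano carbon has 0.20 e on C2 at the reactant end of the path and 0.17 e on C2 at the transition state. N8 shows -0.15 e on N8 at the reactant end of the path and -0.16 e on N8 at the transition state. N6 shows -0.15 e on N6 at the reactant end of the path and -0.04 e on N6 at the transition state. The two bonds to the cyano carbon have a bond order of 0.72 for N6-C2 and a bond order of 0.66 for N8-C2. Within the spine, the computed structure has a bond order of 1.46 for C9-N8 alongside a bond order of 1.34 for N6-C9. N6-C2 stands at 63% of its change in bond order, and N8-C2 stands at 43% of its change in bond order. On average the two forming and breaking bonds stand at 53% of their change in bond order. The blind forecast that the transition state would be central holds: this is a central transition state.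

That leaves the energetics. The level is ωB97M-V/def2-TZVP//B3LYP-D3(BJ)/def2-SVP in the gas phase and the energies are given in electronic energy, unless something else is named; a barrier is counted from the minimum at the reactant end of the path. The step as a whole comes to a reaction energy of 9.9 kcal/mol in electronic energy between the minima at the two ends of the path at ωB97M-V/def2-TZVP//B3LYP-D3(BJ)/def2-SVP in the gas phase. The passage across the saddle point requires a barrier in electronic energy above the minimum at the reactant end of the path at ωB97M-V/def2-TZVP//B3LYP-D3(BJ)/def2-SVP in the gas phase that comes to 50.9 kcal/mol. The blind forecast of 40.0 kcal/mol for the barrier in electronic energy above the minimum at the reactant end of the path at ωB97M-V/def2-TZVP//B3LYP-D3(BJ)/def2-SVP in the gas phase came out 10.9 kcal/mol too low.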